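In `COC(=O)[C:5]1=[C:7](C(=O)C(F)(F)F)[C@@H:8]2O[C@H:9]1[CH:4]=[CH:1]2>>COC(=O)[c:5]1[c:7](C(=O)C(F)(F)F)[cH:8]o[cH:9]1.[CH:1]#[CH:4]` the methyl ester group sits on C5 and the trifluoroacetyl group on C7. The step drawn here, read from left to right, is a retro-Diels-Alder loss of an alkyne from a 7-oxanorbornadiene to a furan.

How is the reactant built? A six-membered carbon ring runs through C5, C7, C8, C1, C4 and C9, and it holds two double bonds, C7-C5 and C4-C1. One oxygen bridges C8 and C9. This bridge closes two five-membered rings, one through C7 and C5, the other through C1 and C4.

What do the remaining ring atoms bear? C8 and C9 each carry one hydrogen and the bridging oxygen. C1 and C4 each carry one hydrogen and no other group. C8 is bonded to C7, the carbon with the trifluoroacetyl group, and C9 is bonded to C5, the carbon with the ester group. The two sides of the molecule therefore differ as drawn: C8-C1 stands on the ketone side, C9-C4 on the ester side.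

Which bonds are lost? Two bonds break, C8-C1 and C9-C4. They are the two links that tie the pair C1 and C4 to the rest of the molecule. No new bond joins two atoms that were apart. Both carbon-oxygen bonds of the bridge stay, and no atom of the ester or trifluoroacetyl group takes part in a bond that changes.

What becomes of the bonds between the reacting atoms? C8-C7 rises to a double bond, and C5-C9 rises to a double bond. C7-C5 drops to a single bond. C4-C1 rises to a triple bond.

What is new in the products? One molecule gives two. The furan `COC(=O)c1cocc1C(=O)C(F)(F)F` has a ring with the oxygen flanked by two carbons that each bear one hydrogen, and its ester and trifluoroacetyl groups sit on neighbouring ring carbons. The alkyne `C#C` stands as a molecule of its own.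

Both barriers count from the reactant at its lowest located minimum, at B3LYP-D3(BJ)/def2-SVP, with geometries and harmonic frequencies of that level, as an ideal gas at 298.15 K and 1 atm; in this class one molecule passes through the saddle point. The Gibbs free energy of activation is the electronic barrier plus the changes in zero-point energy and thermal enthalpy, plus the entropy term, which is minus the temperature times the change in entropy. A correction of -4.2 kcal/mol leads from 36.0 kcal/mol in electronic energy to 31.8 kcal/mol in free energy. By itself the entropy term is -1.5 kcal/mol: on one molecule's way to the saddle point, translation and nearly all rotation stay as they were. Over 196 counted reactions of the class: a median of -3.8 kcal/mol, -4.4 kcal/mol to -3.0 kcal/mol for four in five; here it lies inside that range. Taking 3.8 kcal/mol off the electronic barrier of each of these reactions gave the one in free energy to within 0.8 kcal/mol in at least four cases in five: the margin to keep. 36.0 kcal/mol less 3.8 kcal/mol leaves 32.2 kcal/mol; computed: 31.8 kcal/mol; the gap, 0.4 kcal/mol, lies inside the margin.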